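Bonds to make, bonds to break: the new bond to make in `CC(C)O/[C:2]([CH:9]=[CH2:4])=[CH:7]/[CH:3]=[C:6]=O>>CC(C)O[C:2]1=[CH:9][CH2:4][C:6](=O)[CH:3]=[CH:7]1` is C6-C4, and the double bonds to give up are C6-C3, C7-C2 and C9-C4. The step drawn here, read from left to right, is a six-electron ring closure of a dienylketene to a cyclohexa-2,4-dienone.

Read the left side along its chain. C4 is a methylene end, doubly bonded to C9. C9 bears one hydrogen and is singly bonded to C2. C2 carries the isopropoxy group through its oxygen and is doubly bonded to C7. C7 bears one hydrogen and is singly bonded to C3. C3 also bears one hydrogen and is doubly bonded to C6. C6 is the ketene carbon: it has no hydrogen and holds its oxygen by a double bond. So the six labelled carbons make one open chain of alternating double and single bonds, with C4 at one end and C6 at the other.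

C6-C4 joins those two ends, so a six-membered ring closes, made up of C2, C9, C4, C6, C3 and C7. This is the one new bond, and no two atoms come apart altogether. No hydrogen moves either. C9-C4 drops to a single bond, and C4 becomes the ring methylene, with the two hydrogens it had at the start. C6-C3 drops to a single bond, and C6 becomes the ketone carbon of the ring, its oxygen still doubly bonded to it. C7-C2 drops to a single bond. C3-C7 rises to a double bond, and C2-C9 rises to a double bond.

Now the groups at the reacting atoms. Of the two carbons that meet, C4 bears only hydrogens and C6 bears only the oxygen. C3, C7 and C9 each bear one hydrogen. The one group on the chain other than hydrogen is the isopropoxy group on C2, and its carbons carry no labels. In the product it stays on C2, which stands opposite C6 in the ring and is doubly bonded to C9.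

A bond's progress is the share made of its change in Wiberg bond order from end to end of the path; the energies, electronic, in the gas phase, at B3LYP-D3(BJ)/def2-SVP, count from the minimum at the reactant end of the path. 8.5 kcal/mol is the barrier, -29.0 kcal/mol the reaction energy. The saddle point in numbers: C6-C4 2.18 Å (bond order 0.30). There the forming bond has come 29% of its way; in its class, 94 steps computed alike, the median is 28% and eight of ten lie between 25% and 29%: this step lies at the upper edge of that span, within a point of its end. Of these steps the half with a reaction energy of -28.2 kcal/mol or under has its saddle points at a median of 27%, the other half at 28%: within a point of each other: in this class the two halves do not part; this step is of the more downhill half. Three classes computed alike, in the order of their median reaction energies, each with that median and with the median of how far the bonds have come at its saddle points: 196 steps of the kind a retro-Diels-Alder loss of dinitrogen from the bicyclic adduct of an azine and an alkene: -35.2 kcal/mol, 39%; this step's own class, 94 steps: -28.2 kcal/mol, 28%; 46 steps of the kind a 1,3-shift of a silyl group from nitrogen to oxygen: +9.2 kcal/mol, 51%. A next step of this step's class has 3 points to allow for around the class's median: eight of ten or more of its steps keep within that.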